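The ring of atoms in which the bonds change can be traced in the reaction as drawn: `CC(C)/[CH:6]=[S+:4]/[O-:3].Fc1ccccc1[CH:5]=[CH2:9]>>CC(C)[C@H:6]1[S:4][O:3][CH2:9][C@@H:5]1c1ccccc1F`. At the saddle point the reacting atoms C6, S4, O3, C9 and C5 form a ring of five atoms, and the transition state is exo. The step drawn here, read from left to right, is a 1,3-dipolar cycloaddition of a sulfine (a thiocarbonyl oxide) to an alkene. This sulfine has two forms, and this step starts from the one with the larger group on carbon across from the oxygen; its barrier and reaction energy count from that form alone.

What does each molecule bring to that ring? The sulfine `CC(C)/[CH:6]=[S+:4]/[O-:3]` brings three atoms in a row: C6, S4 and O3. C6 bears one hydrogen and an isopropyl group and is double-bonded to S4. S4 carries the positive formal charge, and O3, singly bonded to it, carries the negative one.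

And the other partner? The alkene `[CH2:9]=[CH:5]c1ccccc1F` brings two atoms, C5 and C9, joined by a double bond. C5 bears one hydrogen and a phenyl ring with fluorine on the ring carbon next to the point of attachment. C9 is the methylene end.

Which bonds change? Two bonds form: C6-C5 joins the two substituted carbons, and O3-C9 joins the sulfine oxygen to the methylene end. C6-S4 drops to a single bond, and C5-C9 drops to a single bond.

What is new in the product? The product `CC(C)[C@H:6]1[S:4][O:3][CH2:9][C@@H:5]1c1ccccc1F` is a neutral ring of five atoms, with S4 now bonded to C6 and O3 and bearing no formal charge. C6 and C5 are now stereocentres, each with its hydrogen and its group.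

One level throughout, B3LYP-D3(BJ)/def2-SVP, gas phase, geometries and harmonic frequencies included; in this class two molecules meet at the saddle point; each barrier is taken from the separated molecules. A barrier with zero-point energy is the electronic barrier plus the change in the energy that vibrations retain at absolute zero. In electronic energy the barrier is 6.8 kcal/mol, with zero-point energy 8.4 kcal/mol: this step's correction comes to +1.6 kcal/mol. 491 steps counted for the class: a median correction of +1.5 kcal/mol, four in five between +1.3 kcal/mol and +1.8 kcal/mol; this step's correction lies inside that range. With only the electronic barrier of a further step in hand: add 1.5 kcal/mol, keep 0.3 kcal/mol as margin; at least four of five counted steps lay inside. Tried on this step: 6.8 kcal/mol and 1.5 kcal/mol add up to 8.3 kcal/mol; the calculation gives 8.4 kcal/mol: 0.1 kcal/mol off, inside the margin. A basis as small as def2-SVP describes oxidised sulfur poorly. This step's electronic barrier is better taken from ωB97M-V/def2-TZVP, which on the same geometries gives 18.5 kcal/mol.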